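What has to happen to the bonds in `C1CC[CH2:2][C:8](C2OCCO2)([N+:9](=[O:3])[O-:6])C1>>[O:3]=[N:9][OH:6].C1CC[CH:2]=[C:8](C2OCCO2)C1`, and what barrier does this step have?

H2-O6 has to form, while H2-C2 and C8-N9 have to break. As drawn, from left to right, this step is a five-centre loss of nitrous acid from a nitroalkane. The reactant is a cyclohexane ring with one quaternary carbon, C8. C8 bears the nitro group through N9 and a five-membered dioxolane ring through that ring's acetal carbon, the carbon between its two oxygens. As drawn, N9 carries a formal plus charge, O3 is double-bonded to it, and O6 is single-bonded to it with a formal minus charge. C2 is the ring methylene next to C8, and H2 is one of its two hydrogens. The new molecules are nitrous acid, with the former H2 on O6 and N9 uncharged, and a cyclohexene in which C2-C8 rises to a double bond, C2 bears one hydrogen and C8 bears the dioxolane ring.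

On geometries from B3LYP-D3(BJ)/def2-SVP throughout: electronic energies in the gas phase, with barriers from the reactant at its lowest located minimum. The barrier of this step: 48.9 kcal/mol at M06-2X/def2-TZVP; 47.3 kcal/mol at ωB97M-V/def2-TZVP; the move, -1.6 kcal/mol. Computed alike, 94 steps of its class show a median move of -1.5 kcal/mol; eight of ten of those steps lie between -1.8 kcal/mol and -1.0 kcal/mol: this step lies inside that span. The ωB97M-V/def2-TZVP barrier of a next step computed alike is estimated from its M06-2X/def2-TZVP barrier by adding the class's median, and 0.5 kcal/mol is the allowance: it held in eight of ten or more of these steps. Left as they are, this step's two barriers are 1.6 kcal/mol apart; the class's median added gives a sum of 47.4 kcal/mol, 0.1 kcal/mol away: within the allowance. The 94 steps counted include this step.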